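`C[C:4]1=[CH:8][S:2][C@@H:3]1Cl`

Thiete step, notes for later me. Chlorine and one hydrogen sit on C3, a methyl group sits on C4 right next to it, and one hydrogen sits on C8; the sulfur S2 carries no group of its own. All of that comes straight off the drawing, `C[C:4]1=[CH:8][S:2][C@@H:3]1Cl>>C/[C:4]([CH:8]=[S:2])=[CH:3]\Cl`.

On the left everything hangs on a ring of four atoms. S2 is bonded to C3 and to C8, C3 is bonded to C4, and C4 is joined to C8 by the one double bond in the ring. C3 is the stereocentre of the molecule as drawn. The chlorine stands on one of the two atoms of the bond that goes, and the methyl group stands on the carbon beside it.

On the right the ring is gone. S2-C3 breaks. S2-C8 rises to a double bond. C4-C3 rises to a double bond. C8-C4 drops to a single bond. S2 now sits at the end of the chain, bonded to C8 alone, and C3 keeps its chlorine and its hydrogen. Every group stays on its carbon.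

The step drawn here, read from left to right, is a four-electron ring opening of a 2H-thiete.

Two conventions for everything below. The level is B3LYP-D3(BJ)/def2-SVP in the gas phase, the energies are given in electronic energy and a barrier is counted from the minimum at the reactant end of the path, unless something else is named. By bond order is meant the Wiberg bond order in the IAO basis.

The bond to watch is S2-C3, the one that breaks. At 1% of the stretch of the path in which the bonds change, the electronic energy at B3LYP-D3(BJ)/def2-SVP in the gas phase is 5.9 kcal/mol above the minimum at the reactant end of the path, with S2-C3 at 1.98 Å (bond order 0.92).

Where does the transition state lie? 57% of the stretch of the path in which the bonds change lies before the transition state. How high is it? The calculation gives a barrier that comes to 18.2 kcal/mol above the minimum at the reactant end of the path, in electronic energy at B3LYP-D3(BJ)/def2-SVP in the gas phase. Beside it stands a barrier that comes to 25.1 kcal/mol above the minimum at the reactant end of the path, in electronic energy at ωB97M-V/def2-TZVP//B3LYP-D3(BJ)/def2-SVP in the gas phase.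

At which point of the stretch is S2-C3 in the middle of its change? S2-C3 reaches half of its change at 57% of the stretch of the path in which the bonds change. What kind of transition state is this, going by the bonds? Judged by how far the bond change has come at the transition state, 49% (under 40% early, over 60% late), the transition state is central; the per cent of the stretch says where it lies on the way, which is another measure. Along the path the bonds change in one stage.

Then look at S2-C3 once more. At 76% of the stretch of the path in which the bonds change, the electronic energy at B3LYP-D3(BJ)/def2-SVP in the gas phase is 15.3 kcal/mol above the minimum at the reactant end of the path, with S2-C3 at 2.61 Å (bond order 0.30). From the point at 76% of that stretch the energy has 23.4 kcal/mol yet to fall to the minimum at the product end of the path. The step has a -8.1 kcal/mol reaction energy between the minima at the two ends of the path, in electronic energy at B3LYP-D3(BJ)/def2-SVP in the gas phase.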